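`C[C:8](C)=[N:5][NH:6][CH:9](N)[CH3:1]`

Atoms C1, C8 and C9 mark the bonds to be made and broken in `C[C:8](C)=[N:5][NH:6][CH:9](N)[CH3:1]>>C[C:8](C)(/[N:5]=[NH+:6]\[CH-:9]N)[CH3:1]`. C1-C8 forms. C9-C1 breaks. The methyl carbon C1 passes from C9 to C8, which carries two methyl groups in the reactant and three in the product. C8-N5 drops to a single bond and N6-N5 rises to a double bond. As drawn, the product has a formal positive charge on N6 and a formal negative charge on C9, which keeps its amino group. At the saddle point the reacting atoms form a ring of five atoms.

The saddle point and the minima on both sides of it were optimised at B3LYP-D3(BJ)/def2-SVP, in the gas phase. B3LYP/def2-SVP and ωB97M-V/def2-TZVP enter as single points on those structures. How high is the barrier at the level of the optimisation? What does each of the two single-point levels give for this saddle point, and how far does each stand from the level of the optimisation?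

For what comes next, unless something else is named, an energy here is an electronic energy at B3LYP-D3(BJ)/def2-SVP in the gas phase, and a barrier is counted from the minimum at the reactant end of the path. The step starts from a 65.8 kcal/mol barrier in electronic energy above the minimum at the reactant end of the path at B3LYP-D3(BJ)/def2-SVP in the gas phase. With the same basis set and the dispersion term left off, the calculation gives a 68.3 kcal/mol barrier in electronic energy above the minimum at the reactant end of the path at B3LYP/def2-SVP//B3LYP-D3(BJ)/def2-SVP in the gas phase. With another functional and another basis set, the step presents a 72.3 kcal/mol barrier in electronic energy above the minimum at the reactant end of the path at ωB97M-V/def2-TZVP//B3LYP-D3(BJ)/def2-SVP in the gas phase.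

Now the two ends of the path. Taken in the same order, the levels begin with a reaction energy in electronic energy between the minima at the two ends of the path at B3LYP-D3(BJ)/def2-SVP in the gas phase that comes to 23.9 kcal/mol. Next stands a reaction energy in electronic energy between the minima at the two ends of the path at B3LYP/def2-SVP//B3LYP-D3(BJ)/def2-SVP in the gas phase that comes to 24.7 kcal/mol, and then comes a reaction energy in electronic energy between the minima at the two ends of the path at ωB97M-V/def2-TZVP//B3LYP-D3(BJ)/def2-SVP in the gas phase that comes to 28.9 kcal/mol.

What separates the barriers, level by level? The dispersion term comes into question before anything else. At B3LYP-D3(BJ)/def2-SVP, in electronic energy, the D3(BJ) dispersion term lowers the barrier, counted from the minimum at the reactant end of the path, by 2.6 kcal/mol. The remaining level differs in functional and in basis set. Going from B3LYP-D3(BJ)/def2-SVP to ωB97M-V/def2-TZVP//B3LYP-D3(BJ)/def2-SVP, in electronic energy in the gas phase, raises the barrier, counted from the minimum at the reactant end of the path, by 6.5 kcal/mol.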